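Which bonds are made and which are lost, and between which atoms, in the step `O=[N+]([O-])c1cccc([N+:2](=[CH2:5])[CH-:4]/[CH:9]=[CH:8]\[CH3:10])c1>>O=[N+]([O-])c1cccc([N:2]([CH3:5])/[CH:4]=[CH:9]\[CH:8]=[CH2:10])c1`?

The reacting atoms are H10, C5 and C10. C5 is a methylene end, double-bonded to N2, and N2 bears a formal positive charge and a benzene ring with a nitro group meta to it. C10 is a methyl group on C8, and H10 is one of its three hydrogens. N2 is also joined to C4, which holds one hydrogen and a formal negative charge, and C4 is joined to C9, which is double-bonded to C8. The chain of heavy atoms has C5 at one end and C10 at the other, with N2, C4, C9 and C8 between them.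

As drawn, from left to right, this step is a [1,6] shift of hydrogen from a methyl group, cis to the dipole on the far carbon of the vinyl group, to the methylene end of a vinyl azomethine ylide, giving an N-methyl-1-aminodiene.

On the product side, N2 bears the benzene ring, C5 as a methyl group, and C4 as one end of the diene chain C4, C9, C8, C10. The formal charges on N2 and C4 are gone. One bond is new, H10-C5, and one is gone, H10-C10: H10 passes from C10 to C5. C5 has three hydrogens in place of two. C10 has two hydrogens in place of three and is the terminal methylene of the diene. N2-C5 drops to a single bond. C8-C9 drops to a single bond. C9-C4 rises to a double bond. C10-C8 rises to a double bond.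

A reaction energy is the difference between the reactant and the product, each at its lowest located minimum; electronic energies in the gas phase are used throughout; both levels are run on one set of geometries, from B3LYP-D3(BJ)/def2-SVP. For this step the calculation gives a reaction energy of -32.0 kcal/mol at M06-2X/def2-TZVP and of -33.2 kcal/mol at ωB97M-V/def2-TZVP: the reaction energy shifts by -1.2 kcal/mol. For this class (127 counted steps), the same change of level shifts the reaction energy by -1.7 kcal/mol in the median, by -2.6 kcal/mol to -1.0 kcal/mol in eight of ten; among those counted, this step lies inside that span. For a further step in this class, take 1.7 kcal/mol off its reaction energy at M06-2X/def2-TZVP to estimate the one at ωB97M-V/def2-TZVP, with a margin of 0.9 kcal/mol, as far as that span reaches from the median; such a margin covers the move from one level to the other and says nothing of the error left at the second; a margin of more than half the median (0.9 kcal/mol on 1.7 kcal/mol) leaves the sign of the shift settled in eight cases of ten and its size open between -2.6 kcal/mol and -1.0 kcal/mol: what carries over is which way, not how far. This step by the rule: -32.0 kcal/mol less 1.7 kcal/mol comes to -33.7 kcal/mol; the value computed at ωB97M-V/def2-TZVP is -33.2 kcal/mol, a gap of 0.5 kcal/mol, inside the margin; if the 1.7 kcal/mol is left out, the gap comes to 1.2 kcal/mol.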